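The bonds to be made and broken can be read from the labelled reaction: `C[C:2](C)=[O+:6][O-:9].C1CC1C1([SH:4])CC1>>C[C:2](C)([O:6][OH:9])[S:4]C1(C2CC2)CC1`.

The step drawn here, read from left to right, is an addition of the S-H bond of a single thiol molecule across a carbonyl oxide, computed in the gas phase.

Which bonds change? C2-S4 forms and O9-H4 forms, giving two new bonds on the product side, and S4-H4 breaks. H4 passes from S4 to O9. C2-O6 drops to a single bond.

What does the carbonyl oxide bring to the step? In `C[C:2](C)=[O+:6][O-:9]`, C2, O6 and O9 make a chain of three atoms. C2 carries two methyl groups and is double-bonded to O6. O6 bears a formal positive charge, and O9, bonded to O6 alone, bears a formal negative charge. The two charges cancel, and the molecule is neutral overall.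

What does the thiol bring? In `[SH:4]C1(C2CC2)CC1`, S4 carries H4 and is bonded to a carbon of a three-membered ring. That ring carbon also bears a cyclopropyl group, a second three-membered ring.

What stands on the product side? Two molecules have become the single adduct `C[C:2](C)([O:6][OH:9])[S:4]C1(C2CC2)CC1`, which carries no formal charge. S4 bridges C2 and the ring carbon, and O6, O9 and H4 make up a hydroperoxy group on C2.

By reaction energy is meant the difference between the separate, relaxed molecules of the two sides; one set of geometries, optimised at B3LYP-D3(BJ)/def2-SVP, serves both levels; the energies are electronic, in the gas phase.

For this step the calculation gives a reaction energy of -44.7 kcal/mol at M06-2X/def2-TZVP and of -43.5 kcal/mol at ωB97M-V/def2-TZVP, a shift of +1.2 kcal/mol.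

Within the class, over 92 counted steps, the median shift is +0.9 kcal/mol, with eight of ten between +0.7 kcal/mol and +1.2 kcal/mol; this step is among those counted and lies at the upper end of that span.

On a further step of the class, the class's rule gives that step's reaction energy at ωB97M-V/def2-TZVP as the one at M06-2X/def2-TZVP plus 0.9 kcal/mol, allowing 0.3 kcal/mol, that span's farthest reach from its median; it is the shift's spread that the margin measures: how near either level comes to the true value is another matter.

Worked on this step, -44.7 kcal/mol plus 0.9 kcal/mol makes -43.8 kcal/mol, where ωB97M-V/def2-TZVP gives -43.5 kcal/mol; the difference, 0.3 kcal/mol, is inside the margin; if the 0.9 kcal/mol is left out, the gap comes to 1.2 kcal/mol.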